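What happens when this chlorinated ring meets this alkyne, `O=c1o[cH:7][cH:8][cH:2][c:1]1Cl.c1csc([C:3]#[CH:5])c1>>O=C1O[C@H:7]2[CH:8]=[CH:2][C@:1]1(Cl)[CH:5]=[C:3]2c1cccs1`, and how high is the barrier?

On seeing the two structures, the forecaster pictured the ring as the four-carbon component and the triple bond as the two-carbon one. The step drawn here, read from left to right, is a Diels-Alder reaction of a 2-pyrone with an alkyne. Partner A is `O=c1o[cH:7][cH:8][cH:2][c:1]1Cl`, which bears C1, C2, C7 and C8, and partner B is `[CH:5]#[C:3]c1cccs1`, which bears C3 and C5.

Let us read the drawing slowly. C1 carries the chlorine and has the carbonyl carbon of the ring as a neighbour, while C7 sits next to the ring oxygen. In partner B, C3 carries the thienyl group and C5 is the alkyne end with its hydrogen. The two bonds that form are C1-C5 and C7-C3, so the two alkyne carbons build a bridge across the ring from C1 to C7. In the product C5-C3 is drawn as a double bond, and so is C2-C8.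

Now follow the forecast, beginning with the barrier. The forecaster reasoned that bending the ring into the needed shape would cost some of its delocalization. It also reasoned that the linear alkyne would have to bend. The forecaster argued that the thienyl group should conjugate with the triple bond, but that it would activate it less than a carbonyl group would. The forecaster concluded that these costs would fix the height of the barrier above the complex of the two molecules.

Next came the lengths. The forecaster reasoned that the thienyl group on C3 could stabilize developing charge or radical character there. It expected C7-C3 to lag for that reason, while C5 should close onto C1 more readily. It expected C1-C5 to be the shorter of the two at the transition state, and it guessed a length for each. The forecaster judged both lengths to be typical of a point midway between approach and full bonding. It therefore expected a central transition state.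

Let us turn to the calculation, starting with the climb. Keep one convention in mind for what comes: energies are given in electronic energy at ωB97M-V/def2-TZVP//B3LYP-D3(BJ)/def2-SVP in the gas phase, unless something else is named, and a barrier is counted from the complex of the two partners. The barrier in electronic energy above the complex of the two partners in the gas phase, always with the saddle point and the minima on both sides as optimised at B3LYP-D3(BJ)/def2-SVP, comes to 27.4 kcal/mol at B3LYP-D3(BJ)/def2-SVP, 28.8 kcal/mol at B3LYP-D3(BJ)/def2-TZVP, 24.5 kcal/mol at PBE0-D3(BJ)/def2-TZVP, 31.9 kcal/mol at ωB97X-D/def2-TZVP and 29.2 kcal/mol at ωB97M-V/def2-TZVP. The blind forecast of 26.0 kcal/mol for the barrier in electronic energy above the complex of the two partners at ωB97M-V/def2-TZVP//B3LYP-D3(BJ)/def2-SVP in the gas phase was 3.2 kcal/mol too low.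

Where does the path end? The energy balance of the step comes to a reaction energy of -31.9 kcal/mol in electronic energy between the minima at the two ends of the path at ωB97M-V/def2-TZVP//B3LYP-D3(BJ)/def2-SVP in the gas phase. You may also ask what a surrounding medium does to the climb. Going from the gas phase to the SMD (solvation model based on density) continuum model of toluene at B3LYP-D3(BJ)/def2-SVP, in electronic energy, raises the barrier, counted from the separated molecules, by 1.1 kcal/mol. Going from the gas phase to the SMD (solvation model based on density) continuum model of acetonitrile at B3LYP-D3(BJ)/def2-SVP, in electronic energy, raises the barrier, counted from the separated molecules, by 1.8 kcal/mol. The frontier orbitals of the two molecules are worth a look as well: the gap from the HOMO of partner B to the LUMO of partner A at B3LYP-D3(BJ)/def2-SVP, 4.1 eV, is smaller than the gap from the HOMO of partner A to the LUMO of partner B at B3LYP-D3(BJ)/def2-SVP, 5.4 eV.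

Now go to the saddle point itself. The optimised structure has C1-C5 measuring 2.17 Å at the transition state. The forecast of 2.18 Å for C1-C5 was 0.01 Å too long, which counts as a hit. The other forming bond is C7-C3 measuring 2.24 Å. The forecast of 2.42 Å for C7-C3 was 0.18 Å too long. For scale, the finished ring holds C1-C5 measuring 1.52 Å at the product end of the path and C7-C3 measuring 1.53 Å.

Lengths are one measure, and there is a second one. For that one, by bond order is meant the Wiberg bond order in the IAO basis, by charge the IAO charge, at B3LYP-D3(BJ)/def2-SVP. The two new bonds compare directly: the bond order of C1-C5 at the transition state, 0.36, and that of C7-C3, 0.33, are about the same. Around the ring the saddle point has C2-C8 with a bond order of 1.46 at the transition state, C1-C2 with a bond order of 1.34 and C8-C7 with a bond order of 1.37. The old triple bond stands as C5-C3 with a bond order of 2.34.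

How far along is the step at this point? C1-C5 has made 36% of its change in bond order, and C7-C3 has made 34% of its change in bond order. On average the two forming bonds stand at 35% of their change in bond order. C1-C5 and C7-C3 are about equally far along at the transition state, with a synchronicity of 0.96 at the transition state. The blind forecast that the transition state would be central does not hold: the saddle point is early.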